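Good morning, everyone. Stand with me at the reactant end of the path, where every bond is still the bond you see in the drawing. Here is the whole step: `C[C:7]1=[CH:5][CH:6]=[C:3](C2CC2)[CH2:10][S:2](=O)(=O)[CH2:9]1>>C[C:7](/[CH:5]=[CH:6]\[C:3](C1CC1)=[CH2:10])=[CH2:9].O=[S:2]=O`. The step drawn here, read from left to right, is a cheletropic loss of sulfur dioxide from a 2,7-dihydrothiepine 1,1-dioxide to a hexa-1,3,5-triene whose middle double bond is cis along the chain.

Now read the reactant with me. Its main ring has seven atoms, and it carries a methyl group and a cyclopropyl group. Go round it by the labels. S2 holds two oxygen atoms and is bonded to the methylene carbons C9 and C10. From C9 you step to C7, which bears the methyl group. C7 is double-bonded to C5, C5 is singly bonded to C6, C6 is double-bonded to C3, and C3 bears the cyclopropyl group and is joined to C10, which brings you back to S2.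

What must happen, going by the drawing? Two bonds break, C10-S2 and C9-S2, and the sulfur leaves with its two oxygen atoms as sulfur dioxide. Now look at the open chain on the right of the arrow. C10-C3 rises to a double bond, and C7-C9 rises to a double bond. C6-C5 rises to a double bond as well. C3-C6 drops to a single bond, and C5-C7 drops to a single bond. The drawing leaves open the height of the path, the place of its transition state and the order in which the two carbon-sulfur bonds go.

You need two conventions for the walk. The level here is B3LYP-D3(BJ)/def2-SVP in the gas phase and the kind of energy electronic energy, save where another is named; a barrier is measured from the minimum at the reactant end of the path. Also, the bond orders are of Wiberg's kind, in the IAO basis.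

Keep your eye on the two bonds to S2, C10-S2 and C9-S2: at 24% of the stretch of the path in which the bonds change the electronic energy at B3LYP-D3(BJ)/def2-SVP in the gas phase is 14.8 kcal/mol above the minimum at the reactant end of the path, with C10-S2 at 1.91 Å (bond order 0.67), C9-S2 at 2.17 Å (0.51).

Where does the transition state lie? The transition state is reached at 55% of the stretch of the path in which the bonds change.

And how high does it stand? The calculation gives a barrier of 22.8 kcal/mol above the minimum at the reactant end of the path, in electronic energy at B3LYP-D3(BJ)/def2-SVP in the gas phase. Beside it stands a barrier of 39.1 kcal/mol above the minimum at the reactant end of the path, in electronic energy at ωB97M-V/def2-TZVP//B3LYP-D3(BJ)/def2-SVP in the gas phase.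

How far have the two breaking bonds come by then? The two breaking bonds have made 64% of their change in bond order at the transition state, on average: by that measure (under 40% early, over 60% late) it is late; where it lies on the way, in per cent of the stretch, is another measure.

Do C9-S2 and C10-S2 change together or one after the other? Along the path C10-S2 lags behind C9-S2. C9-S2 is half changed at 37% of the stretch of the path in which the bonds change, and C10-S2 is half changed at 54% of that stretch. The path runs in one stage.

Keep walking, and look again at C10-S2 and C9-S2: at 74% of the stretch of the path in which the bonds change the electronic energy at B3LYP-D3(BJ)/def2-SVP in the gas phase is 21.0 kcal/mol above the minimum at the reactant end of the path, with C10-S2 at 2.41 Å (bond order 0.22), C9-S2 at 2.71 Å (0.08). At 74% of that stretch the path is not yet at its end: the energy there lies 6.3 kcal/mol above the minimum at the product end of the path. The calculation finds a 14.7 kcal/mol reaction energy between the minima at the two ends of the path, in electronic energy at B3LYP-D3(BJ)/def2-SVP in the gas phase. This step's reaction energy is better taken from ωB97M-V/def2-TZVP, which on the same geometries gives +25.4 kcal/mol.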